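On seeing `N(c1c[c:1]([cH:8][cH:2]c1C)NC(c1cccc(C(F)(F)F)c1)=O)c1c2c(nc(c1)-c1ccccc1)[nH]cc2.[CH3:9]>>[C@@H:8]1([C:1](NC(=O)c2cccc(c2)C(F)(F)F)=CC(Nc2cc(-c3ccccc3)nc3[nH]ccc32)=C(C)[CH:2]1)[CH3:9]`, the forecaster thought of C8 changing from planar to tetrahedral under attack by the methyl radical.

What happens here is an attack of a small carbon radical at a carbon of a six-membered aromatic ring.

How hard should this addition be? The forecaster expected an exothermic step with a real barrier. It reasoned that the ring would give up its aromatic stabilisation early and the new sigma bond would be weak at that point. The forecaster judged the methyl radical nearly neutral in polarity. The outcome should then depend mainly on how well the ring can hold the developing spin.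

Where should that spin go? Attack at C8 should place it on C2, on C1 and on the ring carbon carrying the bridging amino group. The forecaster thought this favourable because the amide and amino nitrogens could each lend a lone pair. It also thought the ring slightly more reactive than benzene.

What else should bear on the barrier? The forecaster assumed that the neighbouring amide group would add only a small penalty at C8. It expected dispersion attraction between the radical and the large substrate to bring the barrier down slightly. The forecaster reasoned from the parent addition to benzene toward its figure for this case.

What should the forming bond look like? The forecaster expected an early transition state, with the forming C8-C9 bond long.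

Now the energies. Values are gas-phase electronic energy, measured from the separate molecules. Behind both energies and geometries stands a neural network potential, OrbMol v2.

What is the balance of the step, and how high is its barrier? The step comes with a -19.0 kcal/mol reaction energy between the separate, relaxed molecules of both sides. The addition faces a 7.3 kcal/mol barrier. The blind forecast of 6.5 kcal/mol for the barrier was 0.8 kcal/mol too low. The path started from one starting conformer.

How far has the ring changed at the saddle point? In the product as drawn, C8 is bonded to C9 and to a hydrogen, and C2-C8 and C8-C1 are single bonds. The ring bond to C2 shows C2-C8 measuring 1.38 Å at the path's reactant end, a C2-C8 distance of 1.41 Å at the saddle point and a C2-C8 distance of 1.50 Å at the product end. The ring bond to C1 shows C8-C1 at 1.39 Å in the path's first minimum, a C8-C1 distance of 1.42 Å at the transition state and a C8-C1 distance of 1.50 Å at the path's end.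

And the new bond? The finished bond shows C8-C9 at 1.54 Å in the path's last minimum. The forming bond shows a C8-C9 separation of 2.20 Å in the transition structure. The guess of 2.28 Å for C8-C9 proved 0.08 Å too long. The potential mimics ωB97M-V in def2-TZVPD. The energy of the separated reactants was raised by four tenths of a kcal/mol, to agree with DFT on steps of this kind.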